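Which bonds change in `N#C[C:2]([O:5][CH2:1][CH:7]=[CH2:9])=[S:6]>>N#C[C:2](=[O:5])[S:6][CH2:9][CH:7]=[CH2:1]`, and how high is the barrier of this step?

Let us begin with the reactant. C2 carries a cyano group, a double bond to S6 and a single bond to O5. O5 carries the allyl group: C1 is a methylene carbon joined to C7, and C7 is doubly bonded to the terminal methylene carbon C9. The step drawn here, read from left to right, is a concerted [3,3] rearrangement of an O-allylic thiono compound to the S-allylic thiolo compound.

Now take the bonds in turn. S6-C9 forms at one end of the allyl group, and O5-C1 breaks at the other. C2-O5 rises to a double bond, while S6-C2 drops to a single bond. C1-C7 rises to a double bond, while C7-C9 drops to a single bond. In the product, sulfur bears the allyl group through C9, and C1 is the new terminal methylene carbon.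

Both barriers are electronic energies in the gas phase, counted from the reactant at its lowest located minimum, on geometries from B3LYP-D3(BJ)/def2-SVP. At B3LYP-D3(BJ)/def2-SVP this step's barrier is 25.7 kcal/mol, at ωB97M-V/def2-TZVP 30.1 kcal/mol: a move by +4.4 kcal/mol. Eight of ten of the 201 steps of its class computed alike show a move between +4.1 kcal/mol and +5.8 kcal/mol, with a median of +5.1 kcal/mol: this step lies inside that span. Take the barrier at B3LYP-D3(BJ)/def2-SVP of a next step computed alike and add the median of its class; the barrier at ωB97M-V/def2-TZVP should lie within 1.0 kcal/mol of that: the sum lay that near in eight of ten or more of the steps counted. Taken as it is, this step's barrier at B3LYP-D3(BJ)/def2-SVP misses the one at ωB97M-V/def2-TZVP by 4.4 kcal/mol; with the median added the sum reads 30.8 kcal/mol and misses by 0.7 kcal/mol: within the allowance. The 201 steps counted include this step.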